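Let us start at the board with `CC[C:2]#[N+:5][CH2-:4]`, the nitrile ylide that all four members share. C2 carries an ethyl group, C4 is a methylene end, and N5 stands between them. Facing it we draw the alkyne `C[C:6]#[C:8]C(F)(F)F`, with a methyl group on C6 and the trifluoromethyl group on C8. Every member keeps that methyl group on C6, and the ylide stays the same throughout. The one thing we change is the group on C8, which is itself a reacting atom. The ethyl member brings `CC#CCC`, the methoxy member brings `CC#COC`, and the methylthio member brings `CC#CSC`.

We write the step out once, for the trifluoromethyl member: `CC[C:2]#[N+:5][CH2-:4].C[C:6]#[C:8]C(F)(F)F>>CC[C:2]1=[N:5][CH2:4][C:6](C)=[C:8]1C(F)(F)F`. Two bonds form, C2-C8 and C4-C6, and no atom leaves. The product `CCC1=NCC(C)=C1C(F)(F)F` is a five-membered ring with one nitrogen atom in it. That ring keeps a double bond between the two carbons of the old triple bond, and it has a second double bond to nitrogen.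

Now we sort the four groups as drawn. The trifluoromethyl and ethyl groups reach C8 through a carbon atom. The methoxy group reaches C8 through oxygen, and the methylthio group reaches it through sulfur. In every member C8 ends up bonded to C2 and C6 ends up bonded to C4, so the varied group sits on the carbon that meets the ethyl-bearing end of the ylide.

What should we expect from the drawings alone? The forecaster reasoned that C4 would be the strongly nucleophilic end of the ylide, which is probably mistaken, since in a simple nitrile ylide the more nucleophilic end is usually the nitrile carbon, here C2. From its premise about C4, it reasoned that the barrier would depend mainly on how low the empty orbital of the alkyne lay and on whether C6 was the electrophilic end. The trifluoromethyl group should pull that orbital down and should leave C6 poorest in electrons, so this member should have the lowest barrier. The forecaster argued that the oxygen lone pair would push electron density onto C6, so C4 would have to bond to an electron-rich carbon. That supposed mismatch should put the methoxy member highest. The forecaster thought that sulfur would be a poorer donor than oxygen and would lower the empty orbital, so the methylthio member should come below the ethyl member. The ethyl member was expected to be electronically neutral and to sit above methylthio and below methoxy.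

We need one convention for the energies before we write any of them down: unless the sentence names something else, read every energy as electronic energy at ωB97M-V/def2-TZVP on geometries from B3LYP-D3(BJ)/def2-SVP in the gas phase and every barrier as measured from the separated molecules. We put the four barriers up side by side. The blind forecast that the barriers would rise in the order the trifluoromethyl member, the methylthio member, the ethyl member and the methoxy member does not hold: in rising order of the barrier in electronic energy above the separated molecules at ωB97M-V/def2-TZVP//B3LYP-D3(BJ)/def2-SVP in the gas phase: the trifluoromethyl member, 3.0 kcal/mol; the methylthio member, 6.9 kcal/mol; the methoxy member, 9.2 kcal/mol; the ethyl member, 11.2 kcal/mol. The series spans a range of 8.2 kcal/mol between the lowest and the highest value of the barrier in electronic energy above the separated molecules at ωB97M-V/def2-TZVP//B3LYP-D3(BJ)/def2-SVP in the gas phase in the series.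

Now the reaction energies. In rising order of the reaction energy in electronic energy between the separate, relaxed molecules of the two sides at ωB97M-V/def2-TZVP//B3LYP-D3(BJ)/def2-SVP in the gas phase: the methoxy member, -103.2 kcal/mol; the trifluoromethyl member, -100.5 kcal/mol; the methylthio member, -96.5 kcal/mol; the ethyl member, -94.0 kcal/mol. Does the reaction energy go along with the barrier here? Among the four members, in four of the six pairs that differ in both, the lower barrier in electronic energy above the separated molecules at ωB97M-V/def2-TZVP//B3LYP-D3(BJ)/def2-SVP in the gas phase goes with the lower reaction energy between the separate, relaxed molecules of the two sides, in the other two with the higher: the two do not go one way together.

Now we turn to the saddle points themselves. To read them we fix the meaning of two words: the bond orders are of Wiberg's kind, in the IAO basis and the charges are IAO charges, at B3LYP-D3(BJ)/def2-SVP. The transition state is early in all four members. On average the two forming bonds stand at 16% of their change in bond order at the transition state of the trifluoromethyl member, and on average the two forming bonds stand at 19% of their change in bond order at the transition state of the ethyl member. On average the two forming bonds stand at 17% of their change in bond order at the transition state of the methoxy member, while on average the two forming bonds stand at 18% of their change in bond order at the transition state of the methylthio member.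

How evenly do the two new bonds share that progress? In rising order of the synchronicity at the transition state: the methoxy member, 0.84; the methylthio member, 0.91; the ethyl member, 0.98, and the trifluoromethyl member, 0.99, about the same. Bond by bond, at the transition state of the trifluoromethyl member, C4-C6 and C2-C8 are about equally far along; at the transition state of the ethyl member, C4-C6 and C2-C8 are about equally far along; at the transition state of the methylthio member, C4-C6 and C2-C8 are about equally far along.

On the distances we write up C4-C6 measuring 2.65 Å at the transition state of the trifluoromethyl member and C4-C6 measuring 2.51 Å at the transition state of the ethyl member. Beside them go C4-C6 measuring 2.83 Å at the transition state of the methoxy member and C4-C6 measuring 2.48 Å at the transition state of the methylthio member. And the C4-C6 distance at the transition state, does it go along with the barrier? Among the four members, in three of the five pairs that differ in both, the lower barrier in electronic energy above the separated molecules at ωB97M-V/def2-TZVP//B3LYP-D3(BJ)/def2-SVP in the gas phase goes with the longer C4-C6 distance at the transition state, in the other two with the shorter: the two do not go one way together; in one further pair the barrier differs though that distance does not.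

Now the charge on C6. In rising order of the charge on C6 at the transition state: the methoxy member, -0.18 e; the methylthio member, -0.10 e, and the ethyl member, -0.09 e, about the same; the trifluoromethyl member, -0.01 e. Then the charge on C8. In rising order of the charge on C8 at the transition state: the methylthio member, -0.25 e; the trifluoromethyl member, -0.15 e; the ethyl member, -0.08 e; the methoxy member, 0.09 e. Does the charge on C8 go along with the barrier? Among the four members, in four of the six pairs that differ in both, the lower barrier in electronic energy above the separated molecules at ωB97M-V/def2-TZVP//B3LYP-D3(BJ)/def2-SVP in the gas phase goes with the more negative charge on C8 at the transition state, in the other two with the more positive: the two do not go one way together.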